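`CC(C)O[C:7]1=[CH:8][C@H:1]2O[C@@H:6]1[CH:2]=[CH:5]2>>CC(C)O[C:7]#[CH:8].o1[cH:1][cH:5][cH:2][cH:6]1`

`Fc1cc(F)cc([C:7]2=[CH:8][C@@H:1]3O[C@H:6]2[CH:2]=[CH:5]3)c1>>Fc1cc(F)cc([C:7]#[CH:8])c1.o1[cH:1][cH:5][cH:2][cH:6]1`

The two reactions drawn here belong to one class: read from left to right, each is a retro-Diels-Alder loss of an alkyne from a 7-oxanorbornadiene to a furan.

The two structures differ at one position, C7: the isopropoxy member carries an isopropoxy group there, bound through its oxygen atom, and the 3,5-difluorophenyl member carries a 3,5-difluorophenyl group, bound through a ring carbon. The remainder of each reactant is one and the same bicyclic skeleton of six carbons and one oxygen. C1 and C6 are its bridgeheads, and three bridges link them: the oxygen atom, the two-carbon unit C2-C5 with its double bond, and the two-carbon unit C7-C8 with its double bond. In both reactions two bonds break, C1-C8 and C6-C7, and the C7-C8 unit leaves the skeleton. The bridging oxygen stays bonded to C1 and C6. C1-C5 rises to a double bond, C2-C6 rises to a double bond, C5-C2 drops to a single bond, and C7-C8 rises to a triple bond. The changed group sits directly on a reacting atom: C7 loses its bond to C6 and keeps the group, while C8 keeps its one hydrogen. The products of both reactions are furan, whose five-membered ring holds the oxygen with C1, C5, C2 and C6, and a terminal alkyne that carries the member's own group on C7.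

Gaps of 1.0 kcal/mol or less are left uncalled; each structure is the one optimised in the gas phase, with the solvent model added by a single-point calculation; all barriers here are electronic energies from one level, B3LYP-D3(BJ)/def2-SVP; a barrier means, for both members, the height above the reactant at its lowest located minimum.

For the isopropoxy member the barrier in the gas phase is 42.6 kcal/mol, for the 3,5-difluorophenyl member it is 35.0 kcal/mol; between the two lies a gap of 7.6 kcal/mol, the 3,5-difluorophenyl member being the lower.

The barriers in a conductor-like polarizable continuum model of toluene are 42.9 kcal/mol for the isopropoxy member and 35.5 kcal/mol for the 3,5-difluorophenyl member; between the two lies a gap of 7.4 kcal/mol, the 3,5-difluorophenyl member being the lower.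

The change from the gas phase to the conductor-like model of toluene moves the isopropoxy member's barrier by +0.3 kcal/mol and the 3,5-difluorophenyl member's by +0.5 kcal/mol; the gap, the 3,5-difluorophenyl member's barrier less the isopropoxy member's, goes from -7.6 kcal/mol to -7.4 kcal/mol: a move of 0.2 kcal/mol.

For the 202 pairs counted in this class, which 157 reactions make up, a gap moves by 0.1 kcal/mol in the median where a barrier moves by 0.1 kcal/mol (sizes alone), and by 0.2 kcal/mol or less in eight pairs of ten; counted over the 95 pairs whose gap is called in the gas phase: the same order in the conductor-like model of toluene in 93, the other order in none, too close to call in 2; this pair is among those counted.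

Where a further pair of the class comes in, the gap in the conductor-like model of toluene is estimated as the gap in the gas phase, plus or minus 0.2 kcal/mol in eight cases of ten; a barrier's own median move, 0.1 kcal/mol, does not exceed a gap's 0.1 kcal/mol; what is counted is what the change of medium does to a pair's gap, not the error of the continuum model.

The gap of this pair moves by 0.2 kcal/mol, which lies within the 0.2 kcal/mol that covers eight cases of ten; the 3,5-difluorophenyl member has the lower barrier in the gas phase and in the conductor-like model of toluene alike: the order holds.

How often such an estimate holds was counted on some computed cases of the class; for further cases it may hold less often.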